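Which bonds have to be made and broken, named by their atom labels, in the step `C[N+:7](=[CH2:4])[C-:8](C(=O)C(F)(F)F)[C:3](C(F)(F)F)=[O:9]>>C[N:7]1[CH2:4][O:9][C:3](C(F)(F)F)=[C:8]1C(=O)C(F)(F)F`, and what stands at the reacting atoms on each side? As drawn, from left to right, this step is a ring closure of an acyl azomethine ylide to a 4-oxazoline. C4-O9 forms: this new bond joins the methylene carbon C4 to the carbonyl oxygen O9. N7-C4 drops to a single bond from the double bond of the reactant. C3-O9 also drops to a single bond. C8-C3 rises to a double bond. No atom loses a partner between the two drawings: what is given up is the second bond of N7-C4 and of C3-O9.

On the left stands an open-chain molecule with the run of atoms C4, N7, C8, C3, O9. N7 carries a formal positive charge and a methyl group, and C8 carries a formal negative charge. C4 is a methylene end. C8 bears a trifluoroacetyl group, and C3 is the carbonyl carbon of a second trifluoroacetyl group, with a trifluoromethyl group on it.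

On the right stands a molecule with no formal charges. It contains a five-membered ring. In that ring, C4 is a methylene group between N7 and O9, and O9 is bonded to C3. N7 is a neutral nitrogen with three single bonds, one of them to its methyl group. C3 bears the trifluoromethyl group, and C8, bonded to N7, bears the trifluoroacetyl group. All energies are electronic energies in the gas phase; by reaction energy is meant the difference between the reactant and the product, each at its lowest located minimum; the two levels differ in how the energy is computed, not in the structures: the geometries are those of B3LYP-D3(BJ)/def2-SVP. For this step the calculation gives a reaction energy of -9.5 kcal/mol at M06-2X/def2-TZVP and of -10.8 kcal/mol at ωB97M-V/def2-TZVP; that is a shift of -1.3 kcal/mol. Among the 55 steps counted for this class, shifts run from -1.5 kcal/mol to -0.7 kcal/mol in eight cases of ten, with a median of -1.2 kcal/mol; this step, one of those counted, lies inside that span. Given a further step of the class, the reaction energy at ωB97M-V/def2-TZVP is estimated as the one at M06-2X/def2-TZVP less 1.2 kcal/mol, allowing 0.5 kcal/mol, as far as that span reaches from the median; the margin is on the shift between the two levels alone, not on how accurate either level is. For this step the rule yields -9.5 kcal/mol less 1.2 kcal/mol, that is -10.7 kcal/mol, against -10.8 kcal/mol at ωB97M-V/def2-TZVP, 0.1 kcal/mol away, inside the margin; without the median shift the two values lie 1.3 kcal/mol apart.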